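`C/[CH:8]=[C:9](\[OH:7])[CH2:3]C#N`

C3-C8 and C3-C9 are the bonds to be made and broken in `C/[CH:8]=[C:9](\[OH:7])[CH2:3]C#N>>[H]/[O+:7]=[C-:9]\[CH:8](C)[CH2:3]C#N`. In this step, as in every member of its class, a carbon-carbon bond forms, a carbon-carbon bond breaks, a carbon-oxygen single bond becomes a double bond and a carbon-carbon double bond becomes a single bond; the members are steps that start from one molecule, all from a public data set and recomputed here. Membership goes by the changing bonds and by which of them share an atom, not by what else the molecule bears; the largest member has 10 non-hydrogen atoms.

What is the starting molecule? It is an enol, `C/[CH:8]=[C:9](\[OH:7])[CH2:3]C#N`, with a chain of five carbons. C8 and C9 share the double bond. C8 bears a methyl group and one hydrogen. C9 bears a hydroxyl group, whose oxygen is O7, and the methylene carbon C3. C3 carries the cyano group.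

Which atom changes its neighbour? C3, with its cyano group, passes from C9 to C8: C3-C9 breaks and C3-C8 forms. In the same step C9-O7 rises to a double bond and C9-C8 drops to a single bond.

What shape does the saddle point have? There C3, C8 and C9 form a ring of three atoms, and O7 lies outside it.

What is new in the product, `[H]/[O+:7]=[C-:9]\[CH:8](C)[CH2:3]C#N`? C8 is a saturated carbon bearing the methyl group, a hydrogen, C3 and C9. C9 has two neighbours, O7 and C8, and a formal negative charge. O7, with its hydrogen, has a formal positive charge.

Electronic energies in the gas phase, barriers from the minimum at the reactant end of the path; both levels on geometries from B3LYP-D3(BJ)/def2-SVP. From B3LYP/def2-SVP to B3LYP-D3(BJ)/def2-SVP this step's barrier goes from 84.1 kcal/mol to 83.8 kcal/mol: by -0.3 kcal/mol. That move has a median of -0.4 kcal/mol in its class (73 steps computed alike) and runs from -0.9 kcal/mol to +0.3 kcal/mol in eight of ten: this step lies inside that span. In the median the class hardly moves, by -0.4 kcal/mol: what matters is the allowance; for a next step of this class computed alike, add the class's median to its barrier at B3LYP/def2-SVP and allow 0.7 kcal/mol either way for the barrier at B3LYP-D3(BJ)/def2-SVP: the sum lay that near in eight of ten or more of the steps counted. If nothing is added, this step's barrier at B3LYP/def2-SVP is 0.3 kcal/mol off the one at B3LYP-D3(BJ)/def2-SVP; the class's median added gives a sum of 83.7 kcal/mol, 0.1 kcal/mol away: within the allowance. This step is one of the 73 steps counted.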